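Two bonds have to break in `CC(C)[C:8]1=[CH:9][CH2:2][C:5](=O)[O:7][C@H:6]1C>>CC(C)/[C:8]([CH:9]=[CH2:2])=[CH:6]/C.O=[C:5]=[O:7]`: C2-C5 and C6-O7. No new bond forms between atoms that were apart as drawn, so everything else in this step is a change of bond order among atoms already joined.

What does the reactant hold? `CC(C)[C:8]1=[CH:9][CH2:2][C:5](=O)[O:7][C@H:6]1C` is a six-membered lactone. Going round the ring from the carbonyl carbon C5, one meets the ring oxygen O7, then C6, which carries a methyl group and a hydrogen, then C8, which carries the isopropyl group, then C9, then the methylene carbon C2, which closes back onto C5. The ring holds one carbon-carbon double bond, between C8 and C9. C6 is the one stereocentre as drawn.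

Which fragment leaves? Cutting C2-C5 and C6-O7 frees C5 with its two oxygens, the carbonyl oxygen and O7. That unit is `O=[C:5]=[O:7]`, carbon dioxide. O7 keeps C5 as its only partner, and O7-C5 rises to a double bond.

What becomes of the four carbons left behind? C2, C9, C8 and C6 stay joined as a chain. C2-C9 rises to a double bond, C8-C6 rises to a double bond, and C9-C8 drops to a single bond. The result is `[CH2:2]=[CH:9]/[C:8](=[CH:6]\C)C(C)C`, a conjugated diene with the isopropyl group on C8 and the methyl group on C6. C6 is now a carbon of a double bond and no longer a stereocentre.

How high is the saddle point that joins these structures?

No structure was relaxed in a solvent: each number there rests on single points at the gas-phase geometries and is set against the gas phase; energies are electronic, at B3LYP-D3(BJ)/def2-SVP, the barrier counted from the minimum at the reactant end of the path; 0.5 kcal/mol or less counts as about the same.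

The calculation finds a barrier of 43.7 kcal/mol in the gas phase.

The conductor-like model lowers the barrier by 2.5 kcal/mol in acetonitrile and lowers it by 1.2 kcal/mol in toluene.

SMD lowers the barrier by 1.9 kcal/mol in acetonitrile and lowers it by 0.8 kcal/mol in toluene.

The two continuum models part most for acetonitrile: SMD gives a barrier 0.6 kcal/mol higher than the conductor-like model.

Charges are IAO charges.

The labelled atoms are, as drawn, the ring carbons C2, C5, C6, C8 and C9 and the ring oxygen O7, and the bonds that change at them are C2-C5 and C6-O7, which break, C2-C9 and C8-C6, which rise to double bonds, O7-C5, which rises to a double bond, and C9-C8, which drops to a single bond.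

The labelled atoms bear about as much charge, whatever its sign, at the transition state as at the reactant end of the path.

In every 100 steps computed alike whose labelled atoms bear about as much charge, signs aside, at the transition state, acetonitrile in the conductor-like model lowers the barrier in 48, raises it in 17 and leaves it about the same in 35: this step belongs to the 48 with the lower barrier; in SMD acetonitrile lowers this step's barrier.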